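`Fc1c(F)c(F)c([C:4]#[N+:5][S-:8])c(F)c1F.C[C:9]#[C:1]C(F)(F)F>>C[c:9]1[s:8][n:5][c:4](-c2c(F)c(F)c(F)c(F)c2F)[c:1]1C(F)(F)F`

`Fc1c(F)c(F)c([C:4]#[N+:5][S-:8])c(F)c1F.C[C:9]#[C:1]Br>>C[c:9]1[s:8][n:5][c:4](-c2c(F)c(F)c(F)c(F)c2F)[c:1]1Br`

As drawn, from left to right, either reaction is a 1,3-dipolar cycloaddition of a nitrile sulfide to an alkyne.

One group is the whole difference between these two drawings: the trifluoromethyl member has a trifluoromethyl group on the alkyne carbon C1, and the bromo member has a bromine atom on that carbon. Both alkynes meet one and the same nitrile sulfide. Its carbon, C4, carries a pentafluorophenyl ring and is triple-bonded to N5, and N5 is bonded to S8; the drawing puts a plus charge on N5 and a minus charge on S8. In the alkyne, C1 is triple-bonded to C9, and C9 carries a methyl group in both members. Two bonds form: C4-C1 joins the carbon end of the nitrile sulfide to the alkyne, and S8-C9 joins its sulfur end to the other alkyne carbon. Nothing is drawn as breaking. C4-N5 and C1-C9, each a triple bond in the starting materials, end up as ring bonds in the product. The changed group sits directly on a reacting atom, C1, the alkyne end that takes up the new bond to C4.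

Each product is an isothiazole, a ring of five atoms with sulfur and nitrogen bonded to each other. Going round that ring from the sulfur, there is the carbon with the methyl group, then the carbon with the trifluoromethyl group or the bromine, then the carbon with the pentafluorophenyl ring, then the nitrogen.

The barriers are told at B3LYP-D3(BJ)/def2-SVP, in the gas phase, all of them; either member's barrier starts from the separated molecules; both kinds of energy rest on the geometries computed at B3LYP-D3(BJ)/def2-SVP, and the harmonic frequencies are computed there too; at 1.0 kcal/mol or less a gap counts as too close to call; the zero-point-corrected energy is the electronic energy plus the zero-point energy of the harmonic vibrations.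

In electronic energy one finds a barrier of 3.6 kcal/mol for the trifluoromethyl member and of 7.6 kcal/mol for the bromo member: the two lie 4.0 kcal/mol apart, and the trifluoromethyl member has the lower barrier.

In the zero-point-corrected energy, the trifluoromethyl member has a barrier of 4.3 kcal/mol and the bromo member one of 8.2 kcal/mol; the gap is 3.9 kcal/mol, and the lower barrier is the trifluoromethyl member's.

The barriers move by +0.7 kcal/mol for the trifluoromethyl member and by +0.6 kcal/mol for the bromo member between electronic energy and the zero-point-corrected energy: the gap (the bromo member's barrier less the trifluoromethyl member's) goes from +4.0 kcal/mol to +3.9 kcal/mol and so moves by 0.1 kcal/mol.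

With 312 pairs of 247 reactions of this class counted, by size, the median move is 0.4 kcal/mol for a barrier and 0.1 kcal/mol for a gap, and eight gaps of ten move by 0.3 kcal/mol or less; counted over the 99 pairs whose gap is called in electronic energy: the same order in the zero-point-corrected energy in 96, the other order in none, too close to call in 3; this pair is one of those counted.

If a further pair of this class is in question, the gap in the zero-point-corrected energy is estimated as the gap in electronic energy, plus or minus 0.3 kcal/mol in eight cases of ten; a single barrier is another matter: its median move, 0.4 kcal/mol, is at least twice the gap's, 0.1 kcal/mol; none of these numbers says how accurate the harmonic treatment is.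

The gap of this pair moves by 0.1 kcal/mol, which lies within the 0.3 kcal/mol of eight in ten; the pair's order holds: the trifluoromethyl member has the lower barrier in electronic energy and in the zero-point-corrected energy.

How often such an estimate holds was counted on some computed cases of the class; for further cases it may hold less often.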